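`O[CH2:5][OH:8].C[C:4](C)=[CH:6]N`

Student: How high is the barrier for this double hydrogen transfer, and how does the number depend on the level at which it is evaluated?

Tutor: Begin with the bonds. Two bonds have to break, C5-H5 and O8-H8, both in `O[CH2:5][OH:8]`. Two bonds have to form, H5-C6 and H8-C4, both to the carbon atoms of the double bond in `C[C:4](C)=[CH:6]N`. Between the two atoms that give up a hydrogen, C5-O8 rises to a double bond, which leaves `O=CO`. Between the two atoms that receive one, C4-C6 drops to a single bond, which leaves `CC(C)CN`. Written out whole, the step is `O[CH2:5][OH:8].C[C:4](C)=[CH:6]N>>O[CH:5]=[O:8].C[CH:4](C)[CH2:6]N`.

Now follow the reacting atoms round: C5, H5, C6, C4, H8, O8, and back to C5. At the saddle point the reacting atoms form a ring of six atoms, with the two hydrogens lying between the two molecules.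

The saddle point and the minima on both sides were optimised at B3LYP-D3(BJ)/def2-SVP in the gas phase. The two other levels are single points on those same structures. That leaves three questions. What does each change of level do to the barrier? How high is the barrier at each of the three? And what does the step release or cost at each?

One convention comes ahead of any energy: energies are given in electronic energy at B3LYP-D3(BJ)/def2-SVP in the gas phase, unless something else is named, and a barrier is counted from the separated molecules.

Take the shifts one level at a time, starting from the geometry's own. With the same basis set, going from B3LYP-D3(BJ)/def2-SVP to B3LYP/def2-SVP//B3LYP-D3(BJ)/def2-SVP, in electronic energy in the gas phase, raises the barrier, counted from the separated molecules, by 5.7 kcal/mol. For the second single point, going from B3LYP-D3(BJ)/def2-SVP to ωB97M-V/def2-TZVP//B3LYP-D3(BJ)/def2-SVP, in electronic energy in the gas phase, raises the barrier, counted from the separated molecules, by 10.4 kcal/mol.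

With the shifts in hand, the barriers themselves can be set side by side, in the same order of levels: the barrier in electronic energy above the separated molecules in the gas phase, always with the saddle point and the minima on both sides as optimised at B3LYP-D3(BJ)/def2-SVP, comes to 23.7 kcal/mol at B3LYP-D3(BJ)/def2-SVP, 29.3 kcal/mol at B3LYP/def2-SVP and 34.1 kcal/mol at ωB97M-V/def2-TZVP.

The reaction energies deserve a paragraph of their own, again in that order. At the geometry's own level the calculation finds a reaction energy in electronic energy between the separate, relaxed molecules of the two sides at B3LYP-D3(BJ)/def2-SVP in the gas phase that comes to -23.0 kcal/mol. The single point that comes next yields a reaction energy in electronic energy between the separate, relaxed molecules of the two sides at B3LYP/def2-SVP//B3LYP-D3(BJ)/def2-SVP in the gas phase that comes to -22.3 kcal/mol. The remaining single point has a reaction energy in electronic energy between the separate, relaxed molecules of the two sides at ωB97M-V/def2-TZVP//B3LYP-D3(BJ)/def2-SVP in the gas phase that comes to -21.9 kcal/mol.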